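What do the drawn structures show before any energy is asked for? In the reactant `[H]/N=[C:7](N)\[N+:2](=N/O)[O-:5]` the carbon C7 carries an imine nitrogen with its hydrogen, an amino group, and the nitrogen N2. N2 is drawn with a positive formal charge; it holds the oxide oxygen O5, drawn with a negative formal charge, and is doubly bonded to a further nitrogen that bears a hydroxyl group. In the product `[H]/N=[C:7](/N)[O:5]/[N:2]=N/O` the imine and amino groups still sit on C7, but its third neighbour is now O5, and neither N2 nor O5 is drawn with a formal charge. The bond between N2 and O5 stands in both drawings. Two bonds are therefore at stake: C7-O5 forms and C7-N2 breaks, which moves the carbon from the nitrogen to the oxygen next to it.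

How high is the saddle point of this shift, and how does the answer depend on the level that is asked? A number means nothing until its convention is fixed, and here it is this: unless something else is named, an energy here is an electronic energy at B3LYP-D3(BJ)/def2-SVP in the gas phase, and a barrier is counted from the minimum at the reactant end of the path. The saddle point and the minima on both sides were optimised at B3LYP-D3(BJ)/def2-SVP, and every other level is a single point on those structures.

What has to be known next is what each change of level does to the barrier. Which part does the dispersion term play? The computed reply is that at B3LYP-D3(BJ)/def2-SVP, in electronic energy, the D3(BJ) dispersion term moves the barrier, counted from the minimum at the reactant end of the path, by 1.0 kcal/mol, which counts as about the same. What does the step to the remaining level do? Here, set against B3LYP-D3(BJ)/def2-SVP, ωB97M-V/def2-TZVP//B3LYP-D3(BJ)/def2-SVP lowers the barrier, counted from the minimum at the reactant end of the path, by 2.0 kcal/mol, both in electronic energy in the gas phase.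

With the shifts stated, the barriers themselves can be set side by side: on the geometries optimised at B3LYP-D3(BJ)/def2-SVP, the saddle point's and those of the minima on both sides, the barrier in electronic energy above the minimum at the reactant end of the path in the gas phase comes to 38.2 kcal/mol at B3LYP-D3(BJ)/def2-SVP, 37.3 kcal/mol at B3LYP/def2-SVP and 36.3 kcal/mol at ωB97M-V/def2-TZVP.

One question is left: where does the product minimum lie relative to the reactant minimum? The geometry's own level yields a -18.5 kcal/mol reaction energy in electronic energy between the minima at the two ends of the path at B3LYP-D3(BJ)/def2-SVP in the gas phase. With the dispersion term left out, the result is a -20.1 kcal/mol reaction energy in electronic energy between the minima at the two ends of the path at B3LYP/def2-SVP//B3LYP-D3(BJ)/def2-SVP in the gas phase. The third level returns a -23.7 kcal/mol reaction energy in electronic energy between the minima at the two ends of the path at ωB97M-V/def2-TZVP//B3LYP-D3(BJ)/def2-SVP in the gas phase.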